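Which bonds change in `CO[C:3]([N-:8][N+:1]#[C:6]C)=[C:2](C)[CH3:7]>>CO/[C:3](=[N:8]/[N:1]=[CH:6]/C)[C:2](C)=[CH2:7]`, and what can be said of the energy between its two sides?

Start with H7-C6, which forms, and H7-C7, which breaks. The step drawn here, read from left to right, is a [1,6] shift of hydrogen from a methyl group, cis to the dipole on the far carbon of the vinyl group, to the nitrile carbon of an N-vinyl nitrile imine, giving an azine. This shift is one of two rival steps of this nitrile imine, and this calculation does not show it to beat the other, ring closure to a 4H-pyrazole; with an alkoxy group on its inner carbon the product has an azine's skeleton, but strictly it is a hydrazonate ester.

Let us take the two sides in turn. The reactant `C[C:6]#[N+:1][N-:8][C:3](OC)=[C:2](C)[CH3:7]` is the nitrile imine, with a positive formal charge on N1 and a negative one on N8. C6, the nitrile carbon, carries a methyl group and no hydrogen, and it is triply bonded to N1. At the other end of the molecule, C7 is a methyl group on C2, and H7 is one of its three hydrogens. C2 holds a second methyl group as well, and a double bond joins it to C3. C3 bears the methoxy group. The chain from C7 to C6 runs through C2, C3, N8 and N1, six atoms in all.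

The product `[CH2:7]=[C:2](C)/[C:3](=[N:8]\[N:1]=[CH:6]\C)OC` is the hydrazonate ester, with no formal charge on any atom. Its C6 holds the former H7 beside the methyl group, and N1-C6 is a double bond where the reactant has a triple one. C3-N8 rises to a double bond, and C2-C3 drops to a single bond. C7-C2 rises to a double bond, and C7 is then a methylene end with two hydrogens.

In this class one molecule becomes another; the geometries, the harmonic frequencies and the energies all come from one level, B3LYP-D3(BJ)/def2-SVP in the gas phase; for both reaction energies the reactant side's energy is taken off the product side's: a difference between the reactant and the product, each at its lowest located minimum. This step has an electronic reaction energy of -27.9 kcal/mol; with zero-point energy it stands at -26.8 kcal/mol: a correction of +1.1 kcal/mol. With the count of molecules unchanged no vibration is won from free motion or lost to it; each vibration holds zero-point energy even at absolute zero, and the correction comes from how stiff the vibrations are on either side. Whatever the class, over 17,607 computed steps in which one molecule becomes another, the largest with 26 non-hydrogen atoms, the corrections have 0.0 kcal/mol as their median, and four in five of them lie from -0.9 kcal/mol to +1.9 kcal/mol; for a step whose class is not counted, that gives the rule by the count of molecules: the electronic reaction energy as it stands, margin 1.9 kcal/mol. Narrowed to this class (99 counted steps) the median correction is +0.7 kcal/mol and four in five fall between +0.3 kcal/mol and +1.0 kcal/mol; this step's own correction lies over that range. To estimate the reaction energy with zero-point energy of a further step of this class, add 0.7 kcal/mol to its electronic reaction energy and allow a margin of 0.4 kcal/mol, and at least four in five of the counted corrections lie that near the median; the two margins come from how far the corrections scatter; the error of the level itself is in neither; 0.4 kcal/mol on a median correction of 0.7 kcal/mol: more than half: what the class adds for a further step is the direction of the correction more than a number. This step by the count of molecules: -27.9 kcal/mol unchanged, against -26.8 kcal/mol from the calculation, a gap of 1.1 kcal/mol, inside the count's margin of 1.9 kcal/mol. The class's rule on this step: -27.9 kcal/mol plus 0.7 kcal/mol gives -27.2 kcal/mol, which lies 0.4 kcal/mol from the computed -26.8 kcal/mol, inside the class's margin of 0.4 kcal/mol; of the two the class's rule lands nearer; a step beyond the end of the class's range that lies nearer the median can still lie inside the class's margin, which is that range's longer side.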